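What can be read off the drawing before any number is asked for? The reactant `CCNC[C:4]1(O)[O:9][NH:6]1` holds a ring of three atoms: carbon C4, nitrogen N6 and oxygen O9. C4 carries a hydroxyl group and a methylene group, and that methylene group leads on to an ethylamino chain. N6 bears one hydrogen and is bonded to O9. In the product `[H]/[O+]=[C:4](\CNCC)[NH:6][O-:9]` the ring is gone. C4-O9 breaks, while O9 stays on N6 and is drawn with a negative formal charge. The hydroxyl oxygen is drawn double bonded to C4 and with a positive formal charge. One molecule goes in and one comes out, so the whole event happens inside that one molecule.

What would one expect from these drawings alone? The forecaster reasoned that the electrons of the breaking bond should leave with O9, and that the hydroxyl oxygen and N6 would feed electron density into C4 to make up for the loss. It reasoned that opening the small ring and the weak neighbouring nitrogen-oxygen bond should help the departure of O9. The forecaster argued that separating charges with nothing around to support them would be costly, so the product should lie above the reactant. It therefore expected a transition state that looks like the product. The forecaster thought that the donation from the hydroxyl group would ease the climb, but that the charge separation would keep the barrier from being small. It also expected the bond breaking and the building of the new double bond to run as a single motion with no resting place between.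

To test any of this, two conventions have to be fixed. On energies: unless something else is named, an energy here is an electronic energy at B3LYP-D3(BJ)/def2-SVP in the gas phase, and a barrier is counted from the minimum at the reactant end of the path. On the bonding measures: charges are IAO charges and bond orders are Wiberg bond orders in the IAO basis.

Where does the ring bond stand near the reactant end, and what does that position cost? The calculation gives that at 7% of the stretch of the path in which the bonds change the electronic energy at B3LYP-D3(BJ)/def2-SVP in the gas phase is 4.6 kcal/mol above the minimum at the reactant end of the path, with C4-O9 at 1.43 Å (bond order 0.89).

The thing to watch next is the same distance from C4 to O9, and how much bonding is left in it further along. According to the calculation, at 75% of that stretch the energy is 29.0 kcal/mol, with C4-O9 at 1.85 Å (bond order 0.51).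

Where on this stretch does the top lie? The calculation finds that the transition state comes at 99% of the stretch of the path in which the bonds change. On the position, the blind forecast that the transition state would be late holds: judged by how far the bond changes have come, the transition state is late.

Does the path pause anywhere on the way? On its shape, the forecast that the path would run in one stage holds: the path runs in one stage.

How high is the top, then? The calculation gives a barrier of 31.9 kcal/mol in electronic energy above the minimum at the reactant end of the path at B3LYP-D3(BJ)/def2-SVP in the gas phase. A second functional on the same geometries gives a barrier of 33.2 kcal/mol in electronic energy above the minimum at the reactant end of the path at ωB97M-V/def2-TZVP//B3LYP-D3(BJ)/def2-SVP in the gas phase. On the height, the blind forecast of 24.0 kcal/mol for the barrier in electronic energy above the minimum at the reactant end of the path at B3LYP-D3(BJ)/def2-SVP in the gas phase came out 7.9 kcal/mol too low.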